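On seeing `N#Cc1ccc(-c2cc[c:4](-[c:7]3[n:9][o:5][c:6](=O)[o:2]3)s2)cc1>>N#Cc1ccc(-c2cc[c:4]([N:9]=[C:7]=[O:2])s2)cc1.O=[C:6]=[O:5]`, the forecaster thought that the five-membered ring would expel carbon dioxide while C4 moved from C7 to N9.

As drawn, from left to right, this step is a loss of carbon dioxide from a dioxazolone to an isocyanate (the Lossen type).

What does the drawing itself say? The five-membered ring runs from C7 through N9, O5, C6 and O2 and back to C7, and C6 also carries an oxygen outside the ring. C4 belongs to the thiophene ring and stands next to its sulfur. The carbon on the other side of that sulfur bears the cyanophenyl group, whose cyano group is para to the thiophene. All of this outer part is drawn alike on both sides. On the left, C7 is bonded to C4, N9 and O2. On the right, C7 is the central carbon of the isocyanate, with double bonds to N9 and O2, and C4 is bonded to N9. C6 leaves with O5 as carbon dioxide, and O5-C6 rises to a double bond. As drawn, C4-N9 forms, and C4-C7, N9-O5 and C6-O2 break.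

How high should the climb be? The forecaster reasoned that the thiophene ring should migrate well. It argued that the ring's pi system could donate into the electron deficiency developing at nitrogen. The forecaster thought that carbon dioxide would be a very good leaving fragment. The ring opening should then be easy once N9-O5 began to stretch. The forecaster inferred its barrier from these points.

What should the saddle point look like? The forecaster pictured C4 bridging C7 and N9. C4-C7 should stay close to its starting value, with only some stretching expected. C4-N9 should still be long at that point. The forecaster reasoned that breaking in the ring would be further on than the migration. It concluded that the transition state would be central overall.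

Now to the calculation, and to the height of the climb. Here the level is ωB97M-V/def2-TZVP//B3LYP-D3(BJ)/def2-SVP in the gas phase, energies are told in electronic energy with zero-point energy and a barrier is measured from the reactant at its lowest located minimum, save where something else is named. The calculation gives a 41.1 kcal/mol barrier above the reactant at its lowest located minimum, in electronic energy with zero-point energy at ωB97M-V/def2-TZVP//B3LYP-D3(BJ)/def2-SVP in the gas phase. The blind forecast of 32.0 kcal/mol for the barrier in electronic energy with zero-point energy above the reactant at its lowest located minimum at ωB97M-V/def2-TZVP//B3LYP-D3(BJ)/def2-SVP in the gas phase came out 9.1 kcal/mol too low.

And the step as a whole? It comes with a reaction energy of -38.9 kcal/mol between the separate, relaxed molecules of the two sides, in electronic energy with zero-point energy at ωB97M-V/def2-TZVP//B3LYP-D3(BJ)/def2-SVP in the gas phase.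

What motion crosses the saddle point? The optimised structure carries a single imaginary frequency of 413i cm-1, and the path has a single stage. N9-O5 makes up 43% of the stretching of the four forming and breaking bonds in the imaginary mode, and C6-O2 makes up 38% of the stretching of the four forming and breaking bonds in the imaginary mode. C4-N9 makes up 19% of the stretching of the four forming and breaking bonds in the imaginary mode, and C4-C7 makes up 0% of the stretching of the four forming and breaking bonds in the imaginary mode.

Where do the two bonds at C4 stand? Take the new bond to nitrogen. The product has C4-N9 at 1.37 Å at the product end of the path, and the saddle point has C4-N9 at 2.12 Å at the transition state. The forecast of 2.05 Å for C4-N9 came out 0.07 Å too short, which counts as a hit.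

Next comes the bond that C4 gives up. It runs from C4-C7 at 1.44 Å at the reactant end of the path to C4-C7 at 1.50 Å at the transition state. The forecast of 1.60 Å for C4-C7 came out 0.10 Å too long, which counts as a hit.

What of the ring bonds? The structure starts with N9-O5 at 1.41 Å at the reactant end of the path and C6-O2 at 1.39 Å. The path then brings them to N9-O5 at 1.93 Å at the transition state and C6-O2 at 2.08 Å.

How far has each bond come in electronic terms? The charges are IAO charges and the bond orders are of Wiberg's kind, in the IAO basis, at B3LYP-D3(BJ)/def2-SVP. In the two bonds that remain, the saddle point has a C7-O2 bond order of 1.48 at the transition state and an O5-C6 bond order of 1.65. The ring oxygens can be followed too. O5 appears as O5 with a charge of -0.21 e at the reactant end of the path, and then as O5 with a charge of -0.31 e at the transition state. O2 appears as O2 with a charge of -0.30 e at the reactant end of the path, and then as O2 with a charge of -0.46 e at the transition state.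

Where, then, does the saddle point stand along the path? C4-N9 has made 16% of its change in bond order, and C4-C7 has made 18% of its change in bond order. N9-O5 has made 65% of its change in bond order, and C6-O2 has made 77% of its change in bond order. The four forming and breaking bonds have made 44% of their change in bond order on average. The four bonds come with a synchronicity of 0.59 at the transition state. The blind forecast that the transition state would be central holds: the saddle point is central.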